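The forecaster in this case could see the structures, the bonds that change, the level and the medium, and it could see no number of the calculation: no energy, no length, no orbital level and no bond order. The reaction as drawn is `C/[C:1](C1OCCO1)=[S+:2]\[O-:8].C[C:4]#[C:5]Br>>C[C@:1]1(C2OCCO2)[S:2][O:8][C:4](C)=[C:5]1Br`. The step drawn here, read from left to right, is a 1,3-dipolar cycloaddition of a sulfine (a thiocarbonyl oxide) to an alkyne. Partner A is `C/[C:1](=[S+:2]\[O-:8])C1OCCO1`, which bears C1, S2 and O8, and partner B is `C[C:4]#[C:5]Br`, which bears C4 and C5.

The structures settle several things at once. C1 carries a methyl group and a dioxolanyl group, S2 stands between C1 and O8, and the formal charges are positive on S2 and negative on O8. C5 bears the bromine and C4 bears a methyl group. Two new bonds form, C1-C5 and O8-C4, and they close a ring of five atoms: C1, S2, O8, C4 and C5. C1-S2 drops to a single bond, and C5-C4 drops to a double bond inside that ring.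

The forecaster pictured C1 as a nucleophilic end of the dipole. It thought the bromine would polarise the triple bond and make C5 the more electrophilic alkyne carbon. It judged O8 to be the less nucleophilic terminus, so that C1-C5 should be the shorter forming bond at the transition state and O8-C4 should remain the longer one. It reasoned that the groups on C1 and the bromine on C5 would keep the carbon-carbon bond from advancing too far. For the energy, the forecaster argued that an alkyne would be a stiffer partner than an alkene and that substitution on both sides would cost some energy. It also reasoned that a reactive dipole and a stable new ring would offset part of that cost. From all this it concluded that the transition state should be central, and it guessed one value for the barrier and one distance for each forming bond.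

The calculation locates a saddle point with a single imaginary frequency of 399i cm-1, and the path runs in one stage. Of the stretching of the two forming bonds in the imaginary mode, C1-C5 makes up 59%, and of the stretching of the two forming bonds in the imaginary mode, O8-C4 makes up 41%. The optimised structure places C1-C5 at 2.28 Å at the transition state. The forecast of 2.20 Å for C1-C5 came out 0.08 Å too short, which counts as a hit. On the oxygen side the structure has O8-C4 at 2.18 Å, and the forecast of 2.30 Å for O8-C4 came out 0.12 Å too long, which counts as a hit. The guess that C1-C5 would be the shorter forming bond does not hold, however: O8-C4 is shorter at the transition state. For scale, the path ends with C1-C5 at 1.51 Å at the product end of the path and O8-C4 at 1.36 Å.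

How far have the two new bonds come at the saddle point? By bond order is meant the Wiberg bond order in the IAO basis, at B3LYP-D3(BJ)/def2-SVP. The bond order of C1-C5 at the transition state, 0.31, and that of O8-C4, 0.28, are about the same. C1-C5 has covered 31% of the way to its product bond order at the transition state, and O8-C4 has covered 26% of the way to its product bond order. The same structure shows a C1-S2 bond order of 1.32, a C5-C4 bond order of 2.40 and an S2-O8 bond order of 1.15. On average the two forming bonds stand at 28% of their change in bond order. Concerning where the saddle point stands on the path, the blind forecast that the transition state would be central does not hold: the transition state is early.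

The frontier orbitals come next, with the HOMO of partner A at -6.6 eV at B3LYP-D3(BJ)/def2-SVP and the LUMO of partner A at -2.0 eV at B3LYP-D3(BJ)/def2-SVP. Alongside them stand the HOMO of partner B at -6.9 eV at B3LYP-D3(BJ)/def2-SVP and the LUMO of partner B at 0.3 eV at B3LYP-D3(BJ)/def2-SVP. The gap from the HOMO of partner A to the LUMO of partner B at B3LYP-D3(BJ)/def2-SVP, 6.9 eV, is larger than the gap from the HOMO of partner B to the LUMO of partner A at B3LYP-D3(BJ)/def2-SVP, 4.9 eV.

What remains is the energy of the step. Energies are given in electronic energy at ωB97M-V/def2-TZVP//B3LYP-D3(BJ)/def2-SVP in the gas phase, unless something else is named, and a barrier is counted from the separated molecules. For the step as a whole, the calculation arrives at a reaction energy in electronic energy between the separate, relaxed molecules of the two sides at ωB97M-V/def2-TZVP//B3LYP-D3(BJ)/def2-SVP in the gas phase that comes to -59.0 kcal/mol. The cost of reaching the saddle point can be divided between the partners. The electronic distortion energy of partner A at B3LYP-D3(BJ)/def2-SVP in the gas phase, 13.6 kcal/mol, and that of partner B, 14.1 kcal/mol, are about the same. Set against this cost is an electronic interaction energy of -14.9 kcal/mol between the two distorted partners at the transition state at B3LYP-D3(BJ)/def2-SVP in the gas phase. The 13.6 kcal/mol of electronic energy to distort partner A, the 14.1 kcal/mol of electronic energy to distort partner B and the electronic interaction energy of -14.9 kcal/mol between them add up to the barrier of 12.8 kcal/mol in electronic energy above the separated molecules at B3LYP-D3(BJ)/def2-SVP in the gas phase. The final figure for the climb is a barrier of 23.1 kcal/mol in electronic energy above the separated molecules at ωB97M-V/def2-TZVP//B3LYP-D3(BJ)/def2-SVP in the gas phase. The blind forecast of 18.0 kcal/mol for the barrier in electronic energy above the separated molecules at ωB97M-V/def2-TZVP//B3LYP-D3(BJ)/def2-SVP in the gas phase came out 5.1 kcal/mol too low.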